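`CCC/[C:6](C)=[S+:5]/[O-:1].FC(F)(F)[C:8]#[C:7]C(F)(F)F`

The ring in which the bonds change has five atoms at the saddle point, C6, S5, O1, C7 and C8, and the reaction that builds it is `CCC/[C:6](C)=[S+:5]/[O-:1].FC(F)(F)[C:8]#[C:7]C(F)(F)F>>CCC[C@@:6]1(C)[S:5][O:1][C:7](C(F)(F)F)=[C:8]1C(F)(F)F`. One partner, `CCC/[C:6](C)=[S+:5]/[O-:1]`, has C6 bonded to a methyl group and a propyl chain and joined by a double bond to S5. S5 carries O1, and the drawing places a formal positive charge on S5 and a formal negative charge on O1. The other partner, `FC(F)(F)[C:8]#[C:7]C(F)(F)F`, is an alkyne: C7 and C8 share a triple bond, and each bears a trifluoromethyl group. Read from the structures, C6, S5 and O1 form a chain of three atoms with two ends, C6 and O1, while the triple bond offers two carbons. Joining each end to one alkyne carbon closes a ring. The two alkyne carbons are equivalent as drawn, so one constitution results whichever carbon an end meets; the labels here pair C6 with C8 and O1 with C7. Two bonds form, C6-C8 and O1-C7. C6-S5 drops to a single bond. C8-C7 drops from a triple to a double bond, which stays in the ring of the product `CCC[C@@:6]1(C)[S:5][O:1][C:7](C(F)(F)F)=[C:8]1C(F)(F)F`. Walking round that five-membered ring as drawn, one passes C6, S5, O1, C7 and C8 and returns to C6. The drawn product has no formal charges: S5 is bonded to C6 and O1, and O1 to S5 and C7. Each trifluoromethyl group stays on its alkene carbon. C6 now carries four different groups, the methyl group, the propyl chain, S5 and C8, and the drawing gives it one configuration.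

No structure was relaxed in a solvent: each number there rests on single points at the gas-phase geometries and is set against the gas phase; energies are electronic, at B3LYP-D3(BJ)/def2-SVP, the barrier counted from the complex of the two partners; 0.5 kcal/mol or less counts as about the same. For the step as drawn, the calculation finds a barrier of 15.0 kcal/mol in the gas phase. With the conductor-like model, acetonitrile raises the barrier by 0.3 kcal/mol; toluene raises it by 0.1 kcal/mol: both count as about the same as in the gas phase. With SMD, acetonitrile lowers the barrier by 0.1 kcal/mol; toluene leaves it unchanged to the tenth of a kcal/mol: both count as about the same as in the gas phase. The conductor-like model and SMD lie within 0.5 kcal/mol of each other in the barrier, for each solvent. By charge is meant the IAO charge. The labelled atoms are C6, S5 and O1 of the three-atom chain and the alkyne carbons C7 and C8; at them C6-C8 and O1-C7 form, C6-S5 drops to a single bond, C8-C7 drops from a triple to a double bond, and S5-O1 is drawn single on both sides. The labelled atoms bear 0.30 e less charge, whatever its sign, at the transition state than at the reactant end of the path. Take 100 steps computed alike whose labelled atoms bear over 0.10 e less charge, signs aside, at the transition state: acetonitrile in the conductor-like model lowers the barrier in 31 of them, leaves it about the same in 36 and raises it in 33; this step is among the 36 with about the same barrier; in SMD acetonitrile leaves this step's barrier about the same.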